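I start from what the forecaster could see: the drawn structures, the list of bonds that change, and the question asked. It saw no energy, no length and no bond order.

Let me look at the same drawing. The reactant is `CCCC1COC1`, a propyl chain hanging on an oxetane ring. With labels the step is `C1OCC1C[CH2:6][CH3:3]>>C1OCC1C[CH:6]=[CH2:3].[H][H]`. C3 is the terminal methyl carbon. C6 is the methylene carbon next to it. C3-H3 breaks. C6-H6 breaks. H3-H6 forms, and dihydrogen leaves. C3-C6 rises to a double bond. The four reacting atoms close a ring of four at the saddle point. The products are `C=CCC1COC1` and `[H][H]`.

Now the forecaster's route to a barrier. The forecaster reasoned that the oxetane oxygen was too remote from C6 to help. It should behave as a plain alkyl group, leaving the cost of a simple alkane dehydrogenation almost unchanged. The forecaster argued that a four-centre loss of dihydrogen is orbitally forbidden when both hydrogens leave on one side. It also expected the trade of two carbon-hydrogen bonds for the new bonds to cost energy overall. From this the forecaster concluded that the barrier would be very costly.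

Then the geometry. The forecaster reasoned that an energy-consuming step should have a product-like saddle point. It expected C6-H6 to be stretched well past its resting length. It expected H3-H6 to be already short, though still lengthened against free dihydrogen. The forecaster concluded that the transition state would lie late.

I turn to the calculation, geometry before energy. At the start the calculation gives C3-H3 measuring 1.10 Å at the reactant end of the path and C6-H6 measuring 1.10 Å. The saddle point shows 1.21 Å for H3-H6 and 1.49 Å for C3-H3 and 1.64 Å for C6-H6 at the transition state. At the far end the calculation gives H3-H6 measuring 0.76 Å at the product end of the path. The saddle point carries a single imaginary frequency of 2028i cm-1.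

How far has each bond gone? A convention comes in here: bond orders are Wiberg bond orders in the IAO basis and charges are IAO charges, at B3LYP-D3(BJ)/def2-SVP. By that count C3-H3 stands at 76% of its change in bond order at the transition state, and C6-H6 stands at 70% of its change in bond order. For the new bond, H3-H6 stands at 15% of its change in bond order. As for the sequence, along the path C6-H6 changes before H3-H6. The two hydrogens differ in charge: the calculation gives 0.30 e on H3 at the transition state and -0.22 e on H6. For the average, on average the three forming and breaking bonds stand at 54% of their change in bond order. On the form of the path, the path has a single stage.

Now I need energies, and their convention: what follows is electronic energy at M06-2X/def2-TZVP on geometries from B3LYP-D3(BJ)/def2-SVP in the gas phase wherever nothing else is named, with each barrier counted from the minimum at the reactant end of the path. The climb comes out of the calculation as a barrier of 119.3 kcal/mol in electronic energy above the minimum at the reactant end of the path at M06-2X/def2-TZVP//B3LYP-D3(BJ)/def2-SVP in the gas phase. Across the path the calculation gives a reaction energy of 36.9 kcal/mol in electronic energy between the minima at the two ends of the path at M06-2X/def2-TZVP//B3LYP-D3(BJ)/def2-SVP in the gas phase.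

Item by item, then. On the barrier: the blind forecast of 118.0 kcal/mol for the barrier in electronic energy above the minimum at the reactant end of the path at M06-2X/def2-TZVP//B3LYP-D3(BJ)/def2-SVP in the gas phase came out 1.3 kcal/mol too low, which counts as a hit. On the new bond between the hydrogens: the blind forecast of 1.05 Å for H3-H6 at the transition state came out 0.16 Å too short. On the bond at the methylene carbon: the forecast of 1.48 Å for C6-H6 came out 0.16 Å too short. On the position of the saddle point: the blind forecast that the transition state would be late does not hold: the transition state is central.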